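Which bonds have to be made and broken in `O=[N+]([O-])c1ccc([C@@:1]2(C(F)(F)F)[CH2:2][C:7](=O)[O:9]2)cc1>>O=[C:7]=[O:9].O=[N+]([O-])c1ccc([C:1](C(F)(F)F)=[CH2:2])cc1`?

C2-C7 and C1-O9 are the two bonds that break, and no pair of atoms that stands apart on the left is joined anew on the right. The step drawn here, read from left to right, is a loss of carbon dioxide from a beta-lactone ([2+2] cycloreversion to an alkene).

Let us take the left side slowly. The reactant `O=[C:7]1[CH2:2][C@@:1](c2ccc([N+](=O)[O-])cc2)(C(F)(F)F)[O:9]1` holds a four-membered ring, and the atoms running round it are C1, C2, C7 and O9. C7 is the carbonyl carbon of the lactone: it carries a doubly bonded oxygen outside the ring and is singly bonded to C2 and to the ring oxygen O9. C2 is a methylene carbon with two hydrogens. C1 carries four different partners: C2, O9, a trifluoromethyl group and a benzene ring, and that benzene ring has a nitro group at the position opposite C1. C1 is drawn as a stereocentre with a defined configuration.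

Now the right side. Cutting C2-C7 and C1-O9 divides the ring into two fragments of two atoms each, C7 with O9 and C1 with C2. The first fragment, with its carbonyl oxygen, is `O=[C:7]=[O:9]`, carbon dioxide: O9-C7 rises to a double bond, so C7 ends with two doubly bonded oxygens. The second fragment is the core of the alkene `[CH2:2]=[C:1](c1ccc([N+](=O)[O-])cc1)C(F)(F)F`: C2-C1 rises to a double bond, and C2 becomes a methylene end. With three partners and a double bond, C1 is no longer a stereocentre.

Electronic energies in the gas phase are used throughout; the geometries come from B3LYP-D3(BJ)/def2-SVP and stay the same at both levels; reaction energies are differences between the separate, relaxed molecules of the two sides. From M06-2X/def2-TZVP to ωB97M-V/def2-TZVP this step's reaction energy goes from -11.9 kcal/mol to -9.8 kcal/mol; the shift is +2.1 kcal/mol. Over 172 counted steps of this class, the median shift is +1.9 kcal/mol and eight of ten fall between +1.2 kcal/mol and +2.3 kcal/mol; this step is among those counted and lies inside that span. Given a further step of the class, the class's rule gives its reaction energy at ωB97M-V/def2-TZVP as the one at M06-2X/def2-TZVP plus 1.9 kcal/mol, allowing 0.7 kcal/mol (how far the span above reaches from its median); such a margin covers the move from one level to the other and says nothing of the error left at the second. For this step the rule yields -11.9 kcal/mol plus 1.9 kcal/mol, that is -10.0 kcal/mol; at ωB97M-V/def2-TZVP the calculation gives -9.8 kcal/mol, a gap of 0.2 kcal/mol, inside the margin.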